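`CC/[N:8]=[C:7](\C)[O:4][C:5](=O)C#N`

Note for later, starting from the drawing. N8 carries the ethyl group and is double-bonded to C7. C7 carries a methyl group and O4. O4 links on to C5, an acyl carbon with its own carbonyl oxygen and a cyano group. So C5 hangs on oxygen, and the nitrogen N8 sits on the neighbouring carbon C7.

The step as drawn: `CC/[N:8]=[C:7](\C)[O:4][C:5](=O)C#N>>CC[N:8]([C:7](C)=[O:4])[C:5](=O)C#N`. As drawn, from left to right, this step is a Mumm rearrangement.

Reading across the arrow, N8-C5 forms and O4-C5 breaks: the cyano-bearing acyl group leaves O4 and ends up on N8. In the drawn product, C7-O4 rises to a double bond and C7-N8 drops to a single bond. N8 now holds three carbons: the ethyl group, C7 of the acetyl group and C5.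

Where the numbers stand: the saddle point and the minima on both sides were optimised at B3LYP-D3(BJ)/def2-SVP, in gas phase. The other two levels, B3LYP-D3(BJ)/def2-TZVP and ωB97X-D/def2-TZVP, are single points on those structures. What does each of them do to the barrier of this step? How high is that barrier at each level? And what reaction energy goes with each?

Unless something else is named, an energy here is an electronic energy at B3LYP-D3(BJ)/def2-SVP in the gas phase and a barrier is counted from the reactant at its lowest located minimum.

Start with the change of basis set: with B3LYP-D3(BJ)/def2-SVP as the reference, B3LYP-D3(BJ)/def2-TZVP//B3LYP-D3(BJ)/def2-SVP moves the barrier, counted from the reactant at its lowest located minimum, by no more than 0.3 kcal/mol, in electronic energy in the gas phase: the two values count as about the same. The remaining level comes next: with B3LYP-D3(BJ)/def2-SVP as the reference, ωB97X-D/def2-TZVP//B3LYP-D3(BJ)/def2-SVP moves the barrier, counted from the reactant at its lowest located minimum, by no more than 0.6 kcal/mol, in electronic energy in the gas phase: the two values count as about the same.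

Now the heights themselves, in the same order: with the saddle point and the minima on both sides kept as optimised at B3LYP-D3(BJ)/def2-SVP, the barrier in electronic energy above the reactant at its lowest located minimum in the gas phase comes to 16.0 kcal/mol at B3LYP-D3(BJ)/def2-SVP, 15.7 kcal/mol at B3LYP-D3(BJ)/def2-TZVP and 15.4 kcal/mol at ωB97X-D/def2-TZVP.

On to the end of the path, the product with the acyl group on nitrogen. The calculation has a reaction energy of -22.9 kcal/mol at B3LYP-D3(BJ)/def2-SVP in the gas phase, in electronic energy, between the reactant and the product, each at its lowest located minimum. Next in the order comes a reaction energy of -21.2 kcal/mol at B3LYP-D3(BJ)/def2-TZVP//B3LYP-D3(BJ)/def2-SVP in the gas phase, in electronic energy, between the reactant and the product, each at its lowest located minimum. The third entry in my notes is a reaction energy of -21.6 kcal/mol at ωB97X-D/def2-TZVP//B3LYP-D3(BJ)/def2-SVP in the gas phase, in electronic energy, between the reactant and the product, each at its lowest located minimum.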